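Student: How far does the barrier of this oxetane rearrangement move between two kinds of calculation, and what do I allow for on the next step of its kind?

Tutor: Start with what sits at the reacting atoms in `C[O:9][C@H:8]1C[O:6][C@H:3]1C>>C[O:9][C@H:3](C)[C@H:8]1C[O:6]1`: a methoxy group on C8 and a methyl group on C3. The bonds that change in this step: two carbon-oxygen bonds form and two carbon-oxygen bonds break; the members of its class, steps that start from one molecule, drawn from two public data sets and recomputed here, share this pattern. For the class it counts which bonds change and which of them share an atom, nothing else in the molecule; no member has more than 9 non-hydrogen atoms. The reactant, `C[O:9][C@H:8]1C[O:6][C@H:3]1C`, is an oxetane, a four-membered ring of O6, C3, C8 and one methylene carbon. C3 bears the methyl group, one hydrogen and the ring oxygen O6, and it is joined to C8. C8 bears one hydrogen and the methoxy group through O9, and the methylene carbon links C8 to O6. Between these two carbons and two oxygens, O6-C3 breaks and O9-C8 breaks, while O9-C3 forms and C8-O6 forms. At the saddle point the reacting atoms form a ring of four atoms. The product, `C[O:9][C@H:3](C)[C@H:8]1C[O:6]1`, has a new three-membered ring, an oxirane of O6, C8 and the methylene carbon, and C3, now outside any ring, bears the methoxy group through O9. Both barriers are electronic energies in the gas phase, counted from the minimum at the reactant end of the path, on geometries from B3LYP-D3(BJ)/def2-SVP. From B3LYP/def2-SVP to B3LYP-D3(BJ)/def2-SVP this step's barrier goes from 78.6 kcal/mol to 78.5 kcal/mol: by -0.1 kcal/mol. The 127 steps of its class computed alike show -0.3 kcal/mol in the median for that change, eight of ten between -0.6 kcal/mol and 0.0 kcal/mol: this step lies inside that span. The class's median move is small, -0.3 kcal/mol, so it is the allowance that counts; take the barrier at B3LYP/def2-SVP of a next step computed alike and add the median of its class; the barrier at B3LYP-D3(BJ)/def2-SVP should lie within 0.3 kcal/mol of that: eight of ten or more of the counted steps lay inside. If nothing is added, this step's barrier at B3LYP/def2-SVP is 0.1 kcal/mol off the one at B3LYP-D3(BJ)/def2-SVP; once the median is added the distance is 0.2 kcal/mol (the sum: 78.3 kcal/mol): within the allowance; on this step the median added makes the miss larger, not smaller. This step is itself among the 127 steps counted.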